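Question: what happens to the atoms in the step `Clc1cccc([C:5]([S:9][CH2:8][CH:2]=[CH2:1])=[CH2:7])c1>>Clc1cccc([C:5](=[S:9])[CH2:7][CH2:1][CH:2]=[CH2:8])c1`, and how high is its barrier?

The ring of atoms in which the bonds change has six members at the saddle point, with the shape of a chair, and runs C7, C5, S9, C8, C2, C1 and back to C7. In the reactant `[CH2:1]=[CH:2][CH2:8][S:9][C:5](=[CH2:7])c1cccc(Cl)c1` these atoms make an open chain. C7 is a terminal methylene, doubly bonded to C5. C5 also bears the chlorophenyl ring, whose chlorine stands meta to C5, and a single bond to S9. S9 carries C8, the methylene of an allyl group, and C2 and C1 complete that group with their carbon-carbon double bond, C1 being its terminal methylene. So the chain has a double bond at each end, and its two outermost carbons are C7 and C1.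

Those two carbons are the atoms that become bonded: C7-C1 forms, a new carbon-carbon bond. On the other side of the ring, S9-C8 breaks. With that pair settled, the four remaining ring bonds follow from the drawn product. C5-S9 rises to a double bond, and C7-C5 drops to a single bond. C8-C2 rises to a double bond, and C2-C1 drops to a single bond. Every bond of the ring changes, and the chlorophenyl ring stays on C5 throughout.

The product `[CH2:8]=[CH:2][CH2:1][CH2:7][C:5](=[S:9])c1cccc(Cl)c1` is a thioketone. S9 is bound to C5 alone, C5 holds the chlorophenyl ring and C7, and from C7 the chain runs through C1 and C2 to C8, now the terminal methylene. The allyl group has passed from sulfur to carbon. It is attached through C8 in the reactant and through C1 in the product.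

No structure was relaxed in a solvent: each number there rests on single points at the gas-phase geometries and is set against the gas phase; energies are electronic, at B3LYP-D3(BJ)/def2-SVP, the barrier counted from the minimum at the reactant end of the path; 0.5 kcal/mol or less counts as about the same. For this rearrangement the calculation gives a barrier of 19.0 kcal/mol in the gas phase. In acetonitrile the conductor-like model lowers the barrier by 0.9 kcal/mol and SMD lowers it by 1.5 kcal/mol. In toluene the conductor-like model lowers the barrier by 0.4 kcal/mol and SMD lowers it by 1.0 kcal/mol: the first counts as about the same as in the gas phase. In the conductor-like model the barrier comes out about the same in acetonitrile and in toluene: 0.5 kcal/mol apart. Charges are IAO charges. The labelled atoms are the chain C7, C5, S9, C8, C2 and C1 as drawn, and at them C7-C1 forms, S9-C8 breaks, C5-S9 and C8-C2 each rise to a double bond, and C7-C5 and C2-C1 each drop to a single bond. At the transition state the labelled atoms bear 0.22 e less charge, signs aside, than at the reactant end of the path. Of every 100 steps computed alike whose labelled atoms bear over 0.10 e less charge, signs aside, at the transition state, acetonitrile in the conductor-like model lowers the barrier in 31, leaves it about the same in 36 and raises it in 33: this step is one of the 31 with the lower barrier; in SMD acetonitrile lowers this step's barrier.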